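In `CC(C)c1ccc[n:8][c:3]1[N:7]=[N+:1]=[N-:4]>>CC(C)c1ccc[n:8]2[c:3]1[n:7][n:1][n:4]2`, the one bond that has to be made is N8-N4, which joins the ring nitrogen of the pyridine to the terminal nitrogen of the azide chain. No bond has to be broken outright. Several bonds change their order instead: C3-N7, a single bond as drawn in the reactant, gains double-bond character, N7-N1 goes from a double bond to a single bond in the product's Kekulé form, and the computed bond order of N1-N4 drops, though that form still shows it as a double bond. In the reactant, N8 and C3 are neighbours in the ring, and the chain N7, N1, N4 hangs on C3. The isopropyl group stands on the ring carbon next to C3 and is attached to none of the atoms named in these changes. The reactant is drawn with a formal plus charge on N1 and a formal minus charge on N4. The product is drawn with no formal charges and carries a five-membered ring fused to the six-membered ring. As drawn, from left to right, this step is an azide-tetrazole ring closure.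

How high is the saddle point between these two structures, and how far does that number depend on the way it is obtained? Where does the step end, measured from its start? One saddle point can be quoted with several barriers, all of them correct, so the convention has to be fixed ahead of any number. Barriers are counted from the reactant at its lowest located minimum; unless something else is named they are given in electronic energy, in the gas phase, at ωB97M-V/def2-TZVP//B3LYP-D3(BJ)/def2-SVP. On this convention, the step faces a 19.6 kcal/mol barrier in electronic energy above the reactant at its lowest located minimum at ωB97M-V/def2-TZVP//B3LYP-D3(BJ)/def2-SVP in the gas phase.

That figure belongs to one level of theory. What becomes of it when the structures stay untouched and the energy evaluation alone is exchanged? With the saddle point and the minima on both sides kept as optimised at B3LYP-D3(BJ)/def2-SVP, the barrier in electronic energy above the reactant at its lowest located minimum in the gas phase comes to 19.4 kcal/mol at B3LYP-D3(BJ)/def2-SVP, 17.5 kcal/mol at B3LYP/6-31G(d), 16.8 kcal/mol at B3LYP-D3(BJ)/6-31G(d), 20.8 kcal/mol at ωB97X-D/def2-SVP and 19.6 kcal/mol at ωB97M-V/def2-TZVP. Each entry can also be read as a shift against the level that produced the geometries. On that reckoning, going from B3LYP-D3(BJ)/def2-SVP to B3LYP/6-31G(d)//B3LYP-D3(BJ)/def2-SVP, in electronic energy in the gas phase, lowers the barrier, counted from the reactant at its lowest located minimum, by 1.9 kcal/mol. In the same way, going from B3LYP-D3(BJ)/def2-SVP to B3LYP-D3(BJ)/6-31G(d)//B3LYP-D3(BJ)/def2-SVP, in electronic energy in the gas phase, lowers the barrier, counted from the reactant at its lowest located minimum, by 2.6 kcal/mol. As a third comparison, going from B3LYP-D3(BJ)/def2-SVP to ωB97X-D/def2-SVP//B3LYP-D3(BJ)/def2-SVP, in electronic energy in the gas phase, raises the barrier, counted from the reactant at its lowest located minimum, by 1.5 kcal/mol.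

There remains the end of the path, the fused ring system. The step has a -1.8 kcal/mol reaction energy in electronic energy between the minima at the two ends of the path at B3LYP-D3(BJ)/def2-SVP in the gas phase. It also has a -7.6 kcal/mol reaction energy in electronic energy between the minima at the two ends of the path at ωB97M-V/def2-TZVP//B3LYP-D3(BJ)/def2-SVP in the gas phase.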